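`C1CN[C:8]2(C1)[O:7][O:2]2`

Notes to self on the dioxirane opening. The ring in which the bonds change has three atoms, C8, O7 and O2, and at the saddle point these reacting atoms still form a ring of three. The whole step is `C1CN[C:8]2(C1)[O:7][O:2]2>>C1CN/[C:8](=[O+:7]\[O-:2])C1`.

Reading the reactant `C1CN[C:8]2(C1)[O:7][O:2]2`: C8 is a spiro carbon. It belongs to the three-membered carbon-oxygen-oxygen ring and also to a five-membered ring that holds one nitrogen, and that nitrogen is bonded directly to C8. In the product `C1CN/[C:8](=[O+:7]\[O-:2])C1` the five-membered ring is untouched. C8-O2 breaks. C8-O7 rises to a double bond. The bond between the two oxygens is drawn single on both sides. As drawn, O7 ends with a formal positive charge and O2 with a formal negative charge, while the reactant carries no formal charges at all. No atom leaves and none arrives, so this is an isomerisation within one molecule.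

The structures of the saddle point and of the minima on both sides were optimised at B3LYP-D3(BJ)/def2-SVP in the gas phase. Every other level below is a single point on those same structures.

Questions I want answered. How high is the climb out of the reactant minimum at the geometry's own level? What does each of the other levels give for that climb? By how much does the number move against the geometry's own level? And where does the product minimum lie relative to the reactant minimum?

Convention before any energy: what follows is electronic energy at B3LYP-D3(BJ)/def2-SVP in the gas phase wherever nothing else is named, with each barrier counted from the minimum at the reactant end of the path.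

Barriers, all four levels in one line: keeping the structures of the saddle point and of the minima on both sides as B3LYP-D3(BJ)/def2-SVP gave them, the barrier in electronic energy above the minimum at the reactant end of the path in the gas phase is 26.8 kcal/mol at B3LYP-D3(BJ)/def2-SVP, 27.0 kcal/mol at B3LYP/def2-SVP, 29.3 kcal/mol at M06-2X/def2-TZVP and 26.8 kcal/mol at ωB97M-V/def2-TZVP.

Reaction energies, same order of levels. The geometry's own level yields a reaction energy in electronic energy between the minima at the two ends of the path at B3LYP-D3(BJ)/def2-SVP in the gas phase that comes to 7.1 kcal/mol. Leaving out the correction term, I get a reaction energy in electronic energy between the minima at the two ends of the path at B3LYP/def2-SVP//B3LYP-D3(BJ)/def2-SVP in the gas phase that comes to 7.2 kcal/mol. Next in the list comes a reaction energy in electronic energy between the minima at the two ends of the path at M06-2X/def2-TZVP//B3LYP-D3(BJ)/def2-SVP in the gas phase that comes to 8.7 kcal/mol. The fourth entry is a reaction energy in electronic energy between the minima at the two ends of the path at ωB97M-V/def2-TZVP//B3LYP-D3(BJ)/def2-SVP in the gas phase that comes to 7.8 kcal/mol.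

Now the shifts of the barrier against the geometry's own level, again in that order. To start, in electronic energy in the gas phase, the change from B3LYP-D3(BJ)/def2-SVP to B3LYP/def2-SVP//B3LYP-D3(BJ)/def2-SVP moves the barrier, counted from the minimum at the reactant end of the path, by 0.2 kcal/mol, which counts as about the same. Then, in electronic energy in the gas phase, the change from B3LYP-D3(BJ)/def2-SVP to M06-2X/def2-TZVP//B3LYP-D3(BJ)/def2-SVP raises the barrier, counted from the minimum at the reactant end of the path, by 2.5 kcal/mol. Finally, in electronic energy in the gas phase, the change from B3LYP-D3(BJ)/def2-SVP to ωB97M-V/def2-TZVP//B3LYP-D3(BJ)/def2-SVP moves the barrier, counted from the minimum at the reactant end of the path, by 0.1 kcal/mol, which counts as about the same.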